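The forecaster's first thought on `FC(F)(F)/[CH:3]=[CH:8]/[CH:9]=[CH2:1].O=C1C=C(Br)C(=O)[CH:6]=[CH:7]1>>O=C1C=C(Br)C(=O)[C@H:6]2[C@H:3](C(F)(F)F)[CH:8]=[CH:9][CH2:1][C@@H:7]12` was that the ring with two carbonyl groups should react readily with a diene. The step drawn here, read from left to right, is a Diels-Alder reaction. Partner A is `[CH2:1]=[CH:9]/[CH:8]=[CH:3]/C(F)(F)F`, which bears C1, C3, C8 and C9, and partner B is `O=C1[CH:7]=[CH:6]C(=O)C(Br)=C1`, which bears C6 and C7. C1 is the terminal methylene carbon of partner A, and C3 carries its trifluoromethyl group. C6 and C7 are the ring carbons of the double bond that carries no bromine. Two bonds form, C1-C7 and C3-C6, and a new six-membered ring closes through C9 and C8. C9-C8 rises to a double bond, while C1-C9, C8-C3 and C7-C6 each drops to a single bond.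

What has to be known beyond the drawing? Three things: how high the barrier stands, how long the two new bonds are at the transition state, and where that transition state lies on the path.

Take the barrier. The forecaster reasoned that the trifluoromethyl group on C3 would pull electron density out of partner A. It reasoned that both partners would then be electron-poor, and that the usual matching would weaken. It expected a barrier above that of a plain diene with the same ring, and it thought the two carbonyl groups would still keep the ring reactive.

Next, the lengths. The forecaster expected two unequal bonds. It reasoned that the open methylene end at C1 should give the shorter bond, C1-C7. It expected C3-C6 to be the longer one, with C3 carrying the trifluoromethyl group and acting as the more electron-depleted end, though that polarity is probably mistaken, since the group tends to leave the far end, C1, poorer in π electrons. The forecaster judged the transition state to be central, neither clearly early nor clearly late.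

Now the calculation. Does a single saddle point carry the whole change? The path runs in one stage, and its saddle point has a single imaginary frequency of 429i cm-1. At the transition state the reacting atoms form a ring of six atoms, in the exo arrangement.

How do the frontier orbitals of the two partners face each other? In the computed orbitals, the gap from the HOMO of partner B to the LUMO of partner A at B3LYP-D3(BJ)/def2-SVP, 6.0 eV, is larger than the gap from the HOMO of partner A to the LUMO of partner B at B3LYP-D3(BJ)/def2-SVP, 3.3 eV.

An energy means little until its reference is fixed, so that comes next: barriers are counted from the separated molecules; unless something else is named they are given in electronic energy, in the gas phase, at ωB97M-V/def2-TZVP//B3LYP-D3(BJ)/def2-SVP. How high, then, is the climb? The calculation gives a barrier of 19.5 kcal/mol in electronic energy above the separated molecules at ωB97M-V/def2-TZVP//B3LYP-D3(BJ)/def2-SVP in the gas phase. The blind forecast of 21.0 kcal/mol for the barrier in electronic energy above the separated molecules at ωB97M-V/def2-TZVP//B3LYP-D3(BJ)/def2-SVP in the gas phase lies 1.5 kcal/mol over the calculated value and counts as a hit.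

And how much does the whole step release? The two ends of the step stand apart by a reaction energy in electronic energy between the separate, relaxed molecules of the two sides at ωB97M-V/def2-TZVP//B3LYP-D3(BJ)/def2-SVP in the gas phase that comes to -45.9 kcal/mol.

Where do the new bonds stand at the saddle point? The optimised structure has a C1-C7 distance of 2.18 Å at the transition state. The forecast of 2.15 Å for C1-C7 is 0.03 Å shorter than the calculated value and counts as a hit. Across the new ring, the second forming bond shows a C3-C6 distance of 2.34 Å. The forecast of 2.42 Å for C3-C6 is 0.08 Å longer than the calculated value and counts as a hit.

A distance needs a yardstick. The path ends with a C1-C7 distance of 1.53 Å at the product end of the path and a C3-C6 distance of 1.55 Å.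

How far has the bonding itself come? A measure must be named here: bond orders are Wiberg bond orders in the IAO basis and charges are IAO charges, at B3LYP-D3(BJ)/def2-SVP. Along the chain of partner A, the saddle point carries a C1-C9 bond order of 1.47 at the transition state, a C9-C8 bond order of 1.39 and a C8-C3 bond order of 1.49. The reacting ring bond of partner B stands at a C7-C6 bond order of 1.41.

Has charge moved between the molecules? Partner A has given up 0.12 e of charge at the transition state, and partner B has taken up 0.12 e of charge at the transition state.

What remains is the position of the saddle point on the path. The forming bonds carry a C1-C7 bond order of 0.38 at the transition state and a C3-C6 bond order of 0.31, and the computed structure has a synchronicity of 0.92 at the transition state. On average the two forming bonds stand at 35% of their change in bond order at the transition state. The blind forecast that the transition state would be central does not hold: the transition state is early.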